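Question: for the step `c1(nccc(COc2cc(c[c:3](n2)[Cl:6])C#N)c1)Cl.c1c[n-:4]cc1>>c1(COc2n[c:3](cc(c2)C#N)-[n:4]2cccc2)cc(ncc1)Cl.[Cl-:6]`, what is the barrier, and how long are the two changing bonds at the transition state?

The forecaster reasoned that the ring nitrogen beside C3 would be the main activating feature, since negative charge pushed into the ring could rest on that nitrogen. It reasoned that the cyano group could not accept this charge and would help only through its inductive pull. The alkoxy group was thought to add a slight inductive pull and little else. The forecaster judged the second pyridine ring a distant spectator. The forecaster inferred that no addition intermediate should form, and that the step should be concerted with a partly tetrahedral C3 at the saddle.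

The forecaster judged the pyrrolide a soft, delocalized nucleophile, and it reasoned that attack would draw on charge spread over its ring. The forecaster argued that the binding of the two partners would have to be paid back, and it reasoned that the pyrrolide would have to give up part of its charge distribution; these two costs should make up the barrier. The forecaster pictured a fairly balanced transition state. There the C3-N4 bond should be clearly longer than in the product, and C3-Cl6 should be stretched as chloride began to depart.

The drawing shows an attack of an anionic nucleophile at an aromatic carbon that bears a halogen.

The measure is gas-phase electronic energy, from the complex of the two partners. OrbMol v2 (a neural network potential) provided both energies and geometries.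

How high is the barrier? The computation shows a barrier of 9.1 kcal/mol; the blind guess of 15.0 kcal/mol for the barrier was 5.9 kcal/mol too high. For the energy of the whole step, the computed value is a reaction energy of -39.1 kcal/mol from the first minimum to the last, with the products still together as one complex. The barrier counts from one conformer and arrangement of the partners, and a lower one may exist.

Two bonds change: C3-N4 forms and C3-Cl6 breaks. GFN2-xTB supplied the Wiberg bond orders and the charges. Between the two partners, the pyrrolide has given up electron density at the saddle point, and the substrate has taken up electron density at the saddle point.

How far apart are C3 and N4 at the transition state? The optimised structure has C3-N4 measuring 2.10 Å in the transition state, and the forecast of 1.85 Å for C3-N4 was 0.25 Å too short. This pair of atoms carries a bond order of 0.32 for C3-N4, and the product has a C3-N4 separation of 1.40 Å at the product end.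

Now the bond to chlorine. The reactant shows a C3-Cl6 separation of 1.75 Å at the start of the path. At the transition state, this bond carries a bond order of 0.93 for C3-Cl6 at the transition state. The same structure has C3-Cl6 at 1.77 Å in the transition structure, and the guess of 2.10 Å for C3-Cl6 proved 0.33 Å too long. The potential aims to copy ωB97M-V/def2-TZVPD. The energy of the saddle point was lowered by three tenths of a kcal/mol, a shift fitted to DFT on like steps.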